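`CCOC(=O)c1sc2nc(CC(=O)NNC(=S)Nc3ccccc3)[nH:7][c:6](=[O:5])c2c1C.C[OH:1]`

The bonds to make are O5-H1 and H7-O1, and the bonds to break are N7-H7 and H1-O1, in this reaction: `CCOC(=O)c1sc2nc(CC(=O)NNC(=S)Nc3ccccc3)[nH:7][c:6](=[O:5])c2c1C.C[OH:1]>>CCOC(=O)c1sc2nc(CC(=O)NNC(=S)Nc3ccccc3)[n:7][c:6]([OH:5])c2c1C.C[OH:1]`. The step is a proton shift from a nitrogen to the oxygen of the carbonyl group beside it, with methanol carrying the proton.

Now the drawn structures. N7 and C6 are neighbours in a six-membered ring. That ring is fused to a five-membered ring containing sulfur, which carries the ethyl ester group and a methyl group. N7 bears H7, and C6 bears O5 as a carbonyl oxygen. The other ring neighbour of N7 carries the side chain, with a methylene group, an amide carbonyl and, at its far end, a carbon-sulfur double bond and a phenyl group. In the methanol, O1 carries H1. In the product, C6 bears a hydroxyl group made of O5 and the former H1, and C6-O5 turns into a single bond. The methanol on the product side carries the former H7 on O1.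

What is open? At the saddle point, is H7 nearer N7 or O1? Is H1 nearer O1 or O5? How much double-bond character is left in C6-O5? How high does the barrier lie, and where does the step end?

For what follows, the Wiberg bond orders come from GFN2-xTB. Take H7. The calculation returns N7-H7 of length 1.03 Å at the path's start, and N7-H7 at 1.44 Å in the transition state. Beside that stands H7-O1 at 1.11 Å in the transition state. The bond orders of this pair are an N7-H7 bond order of 0.27 and an H7-O1 bond order of 0.58.

Now H1. Here the computation finds H1-O1 at 0.97 Å at the path's start, and H1-O1 at 1.05 Å at the saddle. Next to that comes O5-H1 at 1.48 Å at the saddle point. The bond orders of this pair are an H1-O1 bond order of 0.65 and an O5-H1 bond order of 0.19. Between the two forming bonds, H7-O1 at the transition state, 1.11 Å, is shorter than O5-H1, 1.48 Å. At the carbonyl, the optimised structure shows a C6-O5 bond order of 1.45 at the saddle.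

Now the energies. For these, counting starts at the complex of the two partners, in gas-phase free energy (1 atm, 298 K, low modes after Grimme). The source of structures and energies is OrbMol v2, which is a neural network potential. The potential imitates ωB97M-V/def2-TZVPD. A small network taught on like steps at the potential's target DFT level adjusted the electronic energies and left the geometries unchanged. The calculation gives the step an 11.3 kcal/mol barrier. For the product side it finds a 2.0 kcal/mol reaction energy between the path's two minima, the products staying together as one complex. One arrangement and conformer of the partners was followed, and a lower one is not ruled out. The correction enters the electronic energy only, and the thermal terms are the potential's own.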